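`C[O:9][C:2][CH2:6]C1OCCO1`

Which bonds have to be made and broken at H6, C2 and C6 in `C[O:9][C:2][CH2:6]C1OCCO1>>C[O:9]/[CH:2]=[CH:6]\C1OCCO1`?

The step drawn here, read from left to right, is a 1,2-shift of hydrogen in a singlet carbene.

What is the molecule on the left? It is a carbene: C2 carries two bonds, one to O9 of a methoxy group and one to C6. C6 is a methylene carbon that bears H6, a second hydrogen and the carbon between the two oxygen atoms of a dioxolane, a five-membered ring.

What is the molecule on the right? It is an enol ether: C2 bears O9 and the former H6, and C6 bears the second hydrogen and the dioxolane ring.

Which bonds are new and which are gone? H6-C2 is the new bond and H6-C6 is lost: H6 passes from C6 to C2. C6-C2 rises to a double bond, and across it the methoxy group and the ring stand cis as drawn.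

All energies are electronic energies in the gas phase; reaction energies are differences between the reactant and the product, each at its lowest located minimum; one set of geometries, optimised at B3LYP-D3(BJ)/def2-SVP, serves both levels. This step's reaction energy is -46.6 kcal/mol at B3LYP-D3(BJ)/def2-SVP and -44.9 kcal/mol at ωB97M-V/def2-TZVP; the shift is +1.7 kcal/mol. For this class (117 counted steps), the median shift is +3.7 kcal/mol and eight of ten fall between +2.6 kcal/mol and +5.4 kcal/mol; this step is among those counted and lies under that span. For a further step of this class, add 3.7 kcal/mol to its reaction energy at B3LYP-D3(BJ)/def2-SVP to estimate the one at ωB97M-V/def2-TZVP, usually to within 1.7 kcal/mol, that span's farthest reach from its median; that margin is on the change of level alone. On this step: -46.6 kcal/mol plus 3.7 kcal/mol gives -42.9 kcal/mol; the value computed at ωB97M-V/def2-TZVP is -44.9 kcal/mol; the difference, 2.0 kcal/mol, is outside the margin.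

How often such an estimate holds was counted on some computed cases of the class; for further cases it may hold less often.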